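`Cc1cc(-c2cccc(C#N)c2)c[c:1]([N:2]=[N+:3]=[N-:4])[n:9]1`

Start with what the drawing shows. The azide group sits on C1, and C1 is bonded directly to the ring nitrogen N9. The other ring carbon next to N9 carries a methyl group. The cyanophenyl group stands on the ring carbon opposite N9, away from the reacting atoms. The reaction as drawn is `Cc1cc(-c2cccc(C#N)c2)c[c:1]([N:2]=[N+:3]=[N-:4])[n:9]1>>Cc1cc(-c2cccc(C#N)c2)c[c:1]2[n:2][n:3][n:4][n:9]12`. The end of the azide, N4, has to reach N9, and the new N9-N4 bond closes the ring. No atom leaves the molecule. The product has a five-membered ring of four nitrogens and one carbon, fused to the six-membered ring.

The step drawn here, read from left to right, is an azide-tetrazole ring closure.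

From the structures one would expect N9 to use its lone pair to attack N4. The forecaster reasoned that the barrier would come from reorganising the azide pi system and giving up the linear azide geometry. It reasoned that the methyl group would help by making N9 a stronger nucleophile. The cyanophenyl group was thought to make the lone pair on N9 slightly less available. The forecaster expected these two effects to roughly cancel. The forecaster expected the fused form to be the more stable of the two ends.

Now for the height of the climb. Unless something else is named, barriers are counted from the reactant at its lowest located minimum and given in electronic energy, in the gas phase, at ωB97M-V/def2-TZVP//B3LYP-D3(BJ)/def2-SVP. For this step the calculation arrives at a 19.8 kcal/mol barrier at ωB97M-V/def2-TZVP//B3LYP-D3(BJ)/def2-SVP in the gas phase, in electronic energy, above the reactant at its lowest located minimum. On the climb itself, the blind forecast of 23.0 kcal/mol for the barrier in electronic energy above the reactant at its lowest located minimum at ωB97M-V/def2-TZVP//B3LYP-D3(BJ)/def2-SVP in the gas phase lies 3.2 kcal/mol over the calculated value.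

The same saddle point can be quoted as several numbers, each correct for its own kind of energy. The vibrations come in first, and the saddle point stands at a 19.3 kcal/mol barrier at ωB97M-V/def2-TZVP//B3LYP-D3(BJ)/def2-SVP in the gas phase, in electronic energy with zero-point energy, above the reactant at its lowest located minimum. Enthalpy is next, with an 18.7 kcal/mol barrier at ωB97M-V/def2-TZVP//B3LYP-D3(BJ)/def2-SVP in the gas phase, in enthalpy, above the reactant at its lowest located minimum. Then comes free energy, with a 20.4 kcal/mol barrier at ωB97M-V/def2-TZVP//B3LYP-D3(BJ)/def2-SVP in the gas phase, in free energy (harmonic, 1 atm), above the reactant at its lowest located minimum.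

The treatment of low modes after Grimme places each vibration's entropy between that of a harmonic oscillator and that of a free rotor, closer to the rotor the softer the vibration, while zero-point energy and enthalpy stay harmonic. That treatment puts the saddle point at a 20.0 kcal/mol barrier at ωB97M-V/def2-TZVP//B3LYP-D3(BJ)/def2-SVP in the gas phase, in free energy (low modes after Grimme, 1 atm), above the reactant at its lowest located minimum. With the other standard state, the harmonic treatment stands at a 20.4 kcal/mol barrier at ωB97M-V/def2-TZVP//B3LYP-D3(BJ)/def2-SVP in the gas phase, in free energy (harmonic, 1 M), above the reactant at its lowest located minimum. The Grimme treatment stands at a 20.0 kcal/mol barrier at ωB97M-V/def2-TZVP//B3LYP-D3(BJ)/def2-SVP in the gas phase, in free energy (low modes after Grimme, 1 M), above the reactant at its lowest located minimum.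

What remains is where the step leads. The step ends with a reaction energy of -5.1 kcal/mol at ωB97M-V/def2-TZVP//B3LYP-D3(BJ)/def2-SVP in the gas phase, in electronic energy, between the minima at the two ends of the path. The calculation also holds a reaction energy of -0.1 kcal/mol at B3LYP-D3(BJ)/def2-SVP in the gas phase, in electronic energy, between the minima at the two ends of the path. The step further shows a reaction energy of -5.4 kcal/mol at ωB97M-V/def2-TZVP//B3LYP-D3(BJ)/def2-SVP in the gas phase, in electronic energy, between the reactant and the product, each at its lowest located minimum. The blind forecast of -4.0 kcal/mol for the reaction energy in electronic energy between the reactant and the product, each at its lowest located minimum at ωB97M-V/def2-TZVP//B3LYP-D3(BJ)/def2-SVP in the gas phase lies 1.4 kcal/mol over the calculated value and counts as a hit.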